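Let us begin with what sits on the reacting atoms in `C[C:2](CC[CH:8]([NH2:9])[CH3:5])=[CH2:1]`. C8 carries the amino nitrogen N9, the methyl carbon C5, one hydrogen and the two-carbon chain that leads over to C2. C2 carries a methyl group of its own, that same chain, and the double bond to the methylene end C1. N9 holds H9, one of the two hydrogens of the amino group.

Written across the arrow, the whole change is `C[C:2](CC[CH:8]([NH2:9])[CH3:5])=[CH2:1]>>[H]/[N:9]=[CH:8]/CC[C:2](C)([CH3:1])[CH3:5]`. Reading the two sides against each other, C1-H9 forms, C5-C2 forms, N9-H9 breaks and C8-C5 breaks. C2-C1 drops to a single bond and C8-N9 rises to a double bond. H9 moves from N9 to C1, and C5 moves from C8 to C2. On the right, C2 carries four carbon neighbours, and C8 carries N9, its hydrogen and the chain. At the transition state the reacting atoms form a ring of six atoms: C1, C2, C5, C8, N9 and H9.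

Two conventions for the board. By bond order is meant the Wiberg bond order in the IAO basis. Unless something else is named, an energy here is an electronic energy at B3LYP-D3(BJ)/def2-SVP in the gas phase, and a barrier is counted from the minimum at the reactant end of the path.

We start with the two moving atoms, H9 and C5, and the four bonds they share. In the calculation, at 26% of the stretch of the path in which the bonds change the electronic energy at B3LYP-D3(BJ)/def2-SVP in the gas phase is 69.3 kcal/mol above the minimum at the reactant end of the path, with C1-H9 at 1.66 Å (bond order 0.14), C5-C2 at 2.40 Å (0.11), N9-H9 at 1.08 Å (0.76), C8-C5 at 2.05 Å (0.73).

Where does the transition state lie? The transition state lies at 40% of the stretch of the path in which the bonds change.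

How high does it stand above the reactant end? The climb comes out as an 86.4 kcal/mol barrier in electronic energy above the minimum at the reactant end of the path at B3LYP-D3(BJ)/def2-SVP in the gas phase, and beside it stands a 94.4 kcal/mol barrier in electronic energy above the minimum at the reactant end of the path at ωB97M-V/def2-TZVP//B3LYP-D3(BJ)/def2-SVP in the gas phase.

Which of the two forming bonds, C1-H9 or C5-C2, has come further at the transition state? C1-H9 is further along than C5-C2 at the transition state.

And how does N9-H9, the bond that H9 leaves, stand against C1-H9? At the transition state, N9-H9 and C1-H9 are about equally far along.

And N9-H9 against C5-C2? At the transition state, N9-H9 is further along than C5-C2.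

What kind of transition state is this, then? Judged by how far the bond changes have come at the transition state, 53% on average (under 40% early, over 60% late), the transition state is central; the per cent of the stretch says where it lies on the way, which is another measure. The path has a single stage.

We stay with the same four bonds around H9 and C5. Next, at 99% of the stretch of the path in which the bonds change the electronic energy at B3LYP-D3(BJ)/def2-SVP in the gas phase is 35.9 kcal/mol above the minimum at the reactant end of the path, with C1-H9 at 1.08 Å (bond order 0.90), C5-C2 at 1.83 Å (0.92), N9-H9 at 1.94 Å (0.05), C8-C5 at 2.53 Å (0.03).

The point at 99% of that stretch is not the path's end: its energy stands 42.1 kcal/mol above the minimum at the product end of the path. The calculation gives a -6.2 kcal/mol reaction energy in electronic energy between the minima at the two ends of the path at B3LYP-D3(BJ)/def2-SVP in the gas phase.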